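Exam question: for the step `CC(C)[C-:10]([N+:4]#[C:9]C)[CH:6]=[C:2](C)[CH3:7]>>CC(C)[C:10](/[N:4]=[CH:9]/C)=[CH:6]/[C:2](C)=[CH2:7]`, follow H7 from C7 to C9 along the path, and state where the transition state lies and how high the barrier is.

The structures come first. C7 is a methyl group on C2, and it carries H7. C2 bears a second methyl group and is double bonded to C6, a vinyl carbon with one hydrogen. C6 is joined to C10, the carbon with the formal negative charge, which also bears an isopropyl group. C10 is bonded to N4, the nitrogen with the formal positive charge, and N4 is triply bonded to C9, which bears a further methyl group. The chain that links C7 to C9 runs through C2, C6, C10 and N4. In the drawn product, C9 carries the former H7 and its methyl group and is double bonded to N4, C10 is double bonded to C6, C2 is double bonded to C7, now a methylene end, and no formal charge remains.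

As drawn, from left to right, this step is a [1,6] shift of hydrogen from a methyl group, cis to the dipole on the far carbon of the vinyl group, to the nitrile carbon of a C-vinyl nitrile ylide, giving a 2-azatriene.

H7-C7 breaks and H7-C9 forms in the same step. C7-C2 rises to a double bond, C6-C10 rises to a double bond, and C2-C6 drops to a single bond.

The path can now be followed from the reactant end. What follows is electronic energy at B3LYP-D3(BJ)/def2-SVP in the gas phase, with each barrier counted from the minimum at the reactant end of the path, wherever nothing else is named. Bond orders are Wiberg bond orders in the IAO basis. H7 is bonded to C7 in the reactant and to C9 in the product. The two distances to watch are H7-C9 and H7-C7: at 26% of the stretch of the path in which the bonds change, the electronic energy at B3LYP-D3(BJ)/def2-SVP in the gas phase is 5.9 kcal/mol above the minimum at the reactant end of the path, with H7-C9 at 1.91 Å (bond order 0.09), H7-C7 at 1.12 Å (0.86).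

How high is the barrier? The calculation finds a barrier of 11.2 kcal/mol at B3LYP-D3(BJ)/def2-SVP in the gas phase, in electronic energy, above the minimum at the reactant end of the path. Beside it stands a barrier of 14.7 kcal/mol at ωB97M-V/def2-TZVP//B3LYP-D3(BJ)/def2-SVP in the gas phase, in electronic energy, above the minimum at the reactant end of the path.

Where does the transition state lie? 62% of the stretch of the path in which the bonds change lies before the transition state. At what distances do H7-C9 and H7-C7 stand there? At 62% of the stretch of the path in which the bonds change, the electronic energy at B3LYP-D3(BJ)/def2-SVP in the gas phase is 11.2 kcal/mol above the minimum at the reactant end of the path, with H7-C9 at 1.42 Å (bond order 0.40), H7-C7 at 1.32 Å (0.52). Is the transition state early, central or late? Early or late is judged here by the bond orders: on average the two forming and breaking bonds have come 44% of their way at the transition state (early under 40%, late over 60%), which makes it central; the place on the way, in per cent of the stretch, is a second measure. The path has a single stage.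

The bond to look at next is H7-C9, the bond that forms, and beside it H7-C7, the bond that breaks: at 95% of the stretch of the path in which the bonds change, the electronic energy at B3LYP-D3(BJ)/def2-SVP in the gas phase is 3.0 kcal/mol below the minimum at the reactant end of the path, with H7-C9 at 1.11 Å (bond order 0.86), H7-C7 at 1.97 Å (0.05).

The point at 95% of that stretch is not the path's end: its energy stands 15.6 kcal/mol above the minimum at the product end of the path. The step has a -18.6 kcal/mol reaction energy at B3LYP-D3(BJ)/def2-SVP in the gas phase, in electronic energy, between the minima at the two ends of the path.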